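Two bonds have to be made in `COC(=O)C[N+:9](=[CH2:5])[O-:8].C/[CH:6]=[CH:3]/C=O>>COC(=O)C[N:9]1[CH2:5][C@H:6](C)[C@@H:3](C=O)[O:8]1`, and none has to be broken outright: C5-C6 forms, O8-C3 forms, C5-N9 drops to a single bond, and C6-C3 drops to a single bond. The partner on the left is the nitrone `[CH2:5]=[N+:9]([O-:8])CC(=O)OC`. Its three-atom unit runs from the methylene end C5 through N9 to O8. As drawn, N9 carries a formal positive charge and O8 a formal negative charge, and N9 also bears the side chain, a methylene group joined to a methyl ester. The partner on the right is the aldehyde `C/[CH:6]=[CH:3]/C=O`. Its C6-C3 double bond carries a methyl group on C6 and the formyl group on C3. The labels pair the ends of the two partners: C5 meets C6, the carbon with the methyl group, and O8 meets C3, the carbon with the formyl group. At the transition state the reacting atoms form a ring of five atoms, and the shape is endo, with the formyl group s-cis to the C6-C3 double bond. The drawn product is `COC(=O)C[N:9]1[CH2:5][C@H:6](C)[C@@H:3](C=O)[O:8]1`, an isoxazolidine whose ring holds five atoms, in the sequence N9, C5, C6, C3, O8. Its formal charges are gone, the methyl group stands on C6, the formyl group on C3 and the ester side chain on N9, and C6 and C3 are both stereocentres as drawn. The ester group and the formyl group are carried through unchanged. The drawn structures establish connectivity alone, and the energy of the passage has to come from the calculation.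

No structure was relaxed in a solvent: each number there rests on single points at the gas-phase geometries and is set against the gas phase; energies are electronic, at B3LYP-D3(BJ)/def2-SVP, the barrier counted from the complex of the two partners; 0.5 kcal/mol or less counts as about the same. For the passage through this saddle point the calculation arrives at a barrier of 9.8 kcal/mol in the gas phase. For acetonitrile, the conductor-like model raises the barrier by 1.0 kcal/mol; SMD raises it by 0.6 kcal/mol. For toluene, the conductor-like model raises the barrier by 0.5 kcal/mol; SMD raises it by 0.3 kcal/mol: both count as about the same as in the gas phase. In the conductor-like model the barrier comes out about the same in acetonitrile and in toluene: 0.5 kcal/mol apart. By charge is meant the IAO charge. The labelled atoms are C5, the methylene end of the nitrone, N9 and O8 of the same unit, and C6 and C3, the two carbons of the double bond of the aldehyde; at them C5-C6 forms, O8-C3 forms, C5-N9 drops to a single bond and C6-C3 drops to a single bond. The labelled atoms bear 0.23 e less charge, whatever its sign, at the transition state than at the reactant end of the path. Of every 100 steps computed alike whose labelled atoms bear over 0.10 e less charge, signs aside, at the transition state, acetonitrile in the conductor-like model lowers the barrier in 31, leaves it about the same in 37 and raises it in 32: this step is one of the 32 with the higher barrier; in SMD acetonitrile raises this step's barrier.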